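The forecaster thought of a hydrogen shift with ring opening as soon as it saw the structures. I start from the same drawing. The reactant is `C1=CCOCCC1`, a ring of seven atoms with one oxygen and one double bond. The product is `C=CCCOC=C`, an open chain. I write the labelled change out as `C1O[CH2:6][CH2:7][CH2:2][CH:9]=[CH:5]1>>C(O[CH:6]=[CH2:7])[CH2:5][CH:9]=[CH2:2]`.

I go through the bonds. H6 sits on C6, and C6 carries the ring oxygen. C6-H6 breaks. C5-H6 forms. C7-C2 breaks, and that opens the ring. C7-C6 rises to a double bond. C9-C2 rises to a double bond. C5-C9 drops to a single bond. At the transition state the reacting atoms form a ring of six atoms. That much is plain from the drawing.

Now the forecast. The forecaster reasoned that the oxygen on C6 would feed its lone pair into the growing double bond and ease the loss of H6. It thought that opening the ring would release some energy as well. Against that, the forecaster argued that the step would cost energy overall and that fragmentations of this kind should be demanding. The forecaster pictured the hydrogen roughly midway between its two carbons, with the carbon-carbon bond already stretched. From that picture it guessed a barrier, a length for C6-H6 and a length for C7-C2. The transition state was expected to be central.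

I turn to the geometry. Where does H6 start? The optimised reactant has C6-H6 at 1.11 Å at the reactant end of the path. At the saddle point I find C6-H6 at 1.41 Å at the transition state. The forecast of 1.38 Å for C6-H6 is 0.03 Å shorter than the calculated value and counts as a hit.

The other side of the transfer comes next. The new contact shows C5-H6 at 1.34 Å. I set the two against each other: C6-H6 at the transition state, 1.41 Å, is longer than C5-H6, 1.34 Å.

Now the carbon-carbon bond. It begins with C7-C2 at 1.54 Å at the reactant end of the path. In the computed saddle point it stands as C7-C2 at 2.20 Å at the transition state. On this distance, the forecast of 2.15 Å for C7-C2 is 0.05 Å shorter than the calculated value and counts as a hit.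

How far has each bond come? I need a convention: bond orders are Wiberg bond orders in the IAO basis and charges are IAO charges, at B3LYP-D3(BJ)/def2-SVP. For the departing hydrogen, C6-H6 has covered 56% of the way to its product bond order at the transition state. For the ring bond, C7-C2 has covered 56% of the way to its product bond order. For the new bond to hydrogen, C5-H6 has covered 52% of the way to its product bond order. I also note that on average the three forming and breaking bonds stand at 55% of their change in bond order. The calculation assigns a synchronicity of 0.97 at the transition state, and along the path the bonds change in one stage. As to where the saddle point lies, the blind forecast that the transition state would be central holds: this is a central transition state.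

The hydrogen's charge is worth a look. H6 carries a charge of 0.11 e on H6 at the reactant end of the path and then a charge of 0.14 e on H6 at the transition state.

Energies remain. A word on how they are counted: what follows is electronic energy at M06-2X/def2-TZVP on geometries from B3LYP-D3(BJ)/def2-SVP in the gas phase wherever nothing else is named, with each barrier counted from the minimum at the reactant end of the path. From ring to chain I get a reaction energy of 15.9 kcal/mol in electronic energy between the minima at the two ends of the path at M06-2X/def2-TZVP//B3LYP-D3(BJ)/def2-SVP in the gas phase. How high is the climb? The answer is a barrier in electronic energy above the minimum at the reactant end of the path at M06-2X/def2-TZVP//B3LYP-D3(BJ)/def2-SVP in the gas phase that comes to 67.7 kcal/mol. The blind forecast of 46.0 kcal/mol for the barrier in electronic energy above the minimum at the reactant end of the path at M06-2X/def2-TZVP//B3LYP-D3(BJ)/def2-SVP in the gas phase lies 21.7 kcal/mol under the calculated value.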